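What exactly is drawn? `C[CH2:10][O:14][C@@H:6](C)[O:11]N` opens the first reaction, and `[H]/N=[C:2](/[N:5]=[CH:3]\[CH3:4])[C:13](N)=O` opens the second reaction. They end as `C[CH:6]=[O:14]` with `C[CH2:10][O:11]N` in the first reaction and as `N=[C:2]=[N:5][CH:3]=[CH2:4]` with `N[CH:13]=O` in the second reaction. Neither opening structure holds a ring, and neither bears a formal charge; anything beyond that has to be read atom by atom, and nothing here is taken on trust.

Walk along the opening structure of the first reaction. An ethyl group ends in the methylene carbon C10, and C10 is bonded to the oxygen O14. O14 is bonded to C6, and C6 carries a hydrogen, a methyl group and another oxygen, O11. O11 in turn carries an amino group. C6 is thus a carbon with two oxygens on it, and the drawing fixes its configuration. Hydrogens stand on the ethyl group, on C6, on the methyl group of C6 and on the amino group.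

What has moved across the arrow? Compare the labels: C10 now stands on O11. C10-O14 breaks, C10-O11 forms and C6-O11 breaks. C6-O14 rises to a double bond. The ethyl group has changed oxygen, and the amino group has stayed on O11 all the way. C6 ends with its hydrogen, its methyl group and a double bond to O14, which makes acetaldehyde, and its drawn configuration is gone. At the saddle point the reacting atoms make a ring of four atoms: C10, O14, C6 and O11. Every one of them is carbon or oxygen.

Now the second reaction, read with the same care. The central carbon C2 has three neighbours: an imine nitrogen with its hydrogen, the nitrogen N5 and the amide carbon C13. C13 carries a doubly bonded oxygen and an amino group. N5 is joined by a single bond to C2 and by a double bond to C3. C3 carries a hydrogen and the methyl carbon C4, and H4 is one of the hydrogens on C4. Hydrogens stand on the imine nitrogen, on the amino group, on C3 and on C4.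

Across the arrow, the former H4 is found on C13, and C13 has parted from C2. C4-H4 breaks, C13-H4 forms and C13-C2 breaks. Along the chain between them, C4-C3 rises to a double bond, C3-N5 drops to a single bond and C2-N5 rises to a double bond. What stands at the end that was absent at the start? C3 and C4 are now a vinyl group on N5, and C2 has a double bond to each of its nitrogens. C13, with the former H4 on it, is formamide, its oxygen and amino group untouched. At the saddle point the reacting atoms make a ring of six atoms: H4, C4, C3, N5, C2 and C13.

Now hold the two side by side and trust only the drawings. Each reaction moves a group from one atom to another: an ethyl group from oxygen to oxygen in the first reaction, a hydrogen from carbon to carbon in the second reaction. In each, the atom that receives the moved group is the atom that parts from its old neighbour. The changing bonds of the first reaction run among carbon and oxygen alone, and those of the second reaction take in carbon, nitrogen and hydrogen. Much else separates them too: the first reaction starts with a stereocentre, the second reaction with two carbon-nitrogen double bonds and an amide group.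

Checked against the atoms that change, one or more of the bonds that form or break in the second reaction end at a hydrogen atom, in the first reaction none does; both start from one molecule and end as more than one; the two are paired because their electronic barriers lie within 5.0 kcal/mol, their heavy atoms within three, they share no molecule and are not of one class.

All barriers here stand at ωB97M-V/def2-TZVP on geometries from B3LYP-D3(BJ)/def2-SVP in the gas phase; each barrier is counted from the minimum at the reactant end of the path. Temperature 298.15 K; zero-point and thermal terms from a frequency calculation at B3LYP-D3(BJ)/def2-SVP.

From electronic energy to free energy, the first reaction's barrier in kcal/mol reads 69.4 (electronic energy), 66.4 (zero-point energy added), 66.5 (enthalpy), 66.6 (free energy, harmonic, 1 atm), 66.5 (free energy, low modes after Grimme, 1 M). For the second reaction, in kcal/mol: 70.4 in electronic energy, 65.7 with zero-point energy, 65.6 as an enthalpy, 66.4 as a free energy (harmonic, 1 atm), 66.0 as a free energy (low modes after Grimme, 1 M).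

Moving the standard state from 1 atm to 1 M leaves both free-energy barriers as they are: in each reaction one species goes in and one saddle point comes out. The low modes' treatment after Grimme moves the first reaction's barrier by -0.1 and the second's by -0.4 kcal/mol in the last step, apart from the standard state.

The two barriers lie within 1.0 kcal/mol of each other at both ends of the series, in electronic energy and in free energy (low modes after Grimme, 1 M). Zero-point energy changes the first reaction's barrier less the second's by +1.7, the step to enthalpy by +0.2, the step to free energy by -0.7 and the last step by +0.3 kcal/mol: +1.5 kcal/mol in all, from -1.0 kcal/mol in electronic energy to +0.5 kcal/mol in free energy (low modes after Grimme, 1 M); a plus raises the first reaction's barrier against the second's. The largest of the four parts is that of zero-point energy; in 81 of every 100 pairs of this kind (a hydrogen at the changing bonds in one reaction alone; both from one molecule to more than one) chosen as this one is, computed alike, in which one step leads at all, the same step leads; what zero-point energy gives, the step to free energy takes back in part. With zero-point energy the second reaction's barrier changes by -4.7 and the first reaction's by -3.0 kcal/mol: the lower step is the second reaction's.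

On the drawing of the second reaction, C4-H4 belongs to the methyl group at the end of the chain, on the carbon joined to C3.

Counted off the drawings, the first reaction has eleven bonds to hydrogen at its start and the second seven. The first reaction has eleven modes above 2,500 cm-1 in the reactant and eleven at the saddle point; the second has seven and six; in both the first count equals the number of bonds to hydrogen atoms; the second reaction has one such mode fewer at its saddle point and one bond to hydrogen that breaks, C4-H4; the first reaction has none fewer and none that breaks. The modes above 2,500 cm-1 move the first reaction's barrier by +0.2 and the second's by -4.2 kcal/mol: the second reaction's part is the lower; all other modes together move the first's by -3.2 and the second's by -0.5 kcal/mol. The zero-point step is the lower where a hydrogen is among the atoms whose bonds form or break, as in 82 of 100 pairs of this kind; here every pair of the kind is counted, whichever step leads, and only the two zero-point steps are compared. The modes above 2,500 cm-1 are the stretches of the bonds to hydrogen; in the second reaction the hydrogen whose bond breaks has no such stretch at the saddle point, and that stretch's zero-point energy comes off the barrier; all other modes together close again 2.7 kcal/mol of the gap of 4.4 kcal/mol that the modes above 2,500 cm-1 put between the two zero-point steps.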